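What has to be made and broken, bond by bond, in `C[C:1]#[N+:3][CH2-:4].C[Si](C)(C)[C:2]#[CH:7]>>C[Si](C)(C)[C:2]1=[CH:7][C:1](C)=[N:3][CH2:4]1`?

As drawn, from left to right, this step is a 1,3-dipolar cycloaddition of a nitrile ylide to an alkyne.

Two bonds have to be made, C1-C7 and C4-C2, and the drawing shows no bond broken outright. Let us take the molecules in turn. The ylide is a chain of three heavy atoms: C1 carries a methyl group and is triply bonded to N3, which bears a formal positive charge, and N3 is singly bonded to C4, a methylene end with a formal negative charge. In the alkyne, C2 and C7 are joined by a triple bond; C2 carries a trimethylsilyl group and C7 carries one hydrogen. The new bond C1-C7 joins the methyl-bearing carbon of the ylide to the hydrogen-bearing carbon of the alkyne. The new bond C4-C2 joins the methylene end to the silyl-bearing carbon. In the product, C7-C2 is a double bond, and C1 and N3 are joined by a double bond. The product is a neutral five-membered ring of C1, N3, C4, C2 and C7.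

The barriers told here are electronic energies, all at B3LYP-D3(BJ)/def2-SVP; the geometries are those optimised in the gas phase, and a solvent model enters by single-point energies on them; barriers are heights above the separated molecules. This step has a barrier of 3.0 kcal/mol in the gas phase and one of 4.4 kcal/mol in a conductor-like polarizable continuum model of acetonitrile; that makes a shift of +1.4 kcal/mol. Across the 305 steps counted in this class, the shifts centre on a median of +1.8 kcal/mol, with eight of ten inside +1.1 kcal/mol to +2.6 kcal/mol; this step is one of the counted; it lies within that span. Where a further step of this class comes in, to get the barrier in the conductor-like model of acetonitrile, add 1.8 kcal/mol to the one in the gas phase, plus or minus 0.8 kcal/mol, the span's greatest distance from the median; the margin is as wide as the shift scatters in the class and says nothing of a model's accuracy. Carried out on this step, the rule gives 3.0 kcal/mol plus 1.8 kcal/mol, that is 4.8 kcal/mol; in the conductor-like model of acetonitrile the calculation finds 4.4 kcal/mol, a distance of 0.4 kcal/mol, inside the margin; had nothing been added, 1.4 kcal/mol would lie between the two.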